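Does one of the two new bonds get further than the other by the transition state? I start from the drawing: `C[C:4](C)=[S+:5][O-:9].CCOC[C:2]#[CH:7]>>CCOC[C:2]1=[CH:7][O:9][S:5][C:4]1(C)C`. As drawn, from left to right, this step is a 1,3-dipolar cycloaddition of a sulfine (a thiocarbonyl oxide) to an alkyne. Partner A is `C[C:4](C)=[S+:5][O-:9]`, which bears C4, S5 and O9, and partner B is `[CH:7]#[C:2]COCC`, which bears C2 and C7.

I read the left side now. C4 carries two methyl groups and a double bond to S5. S5 holds the formal plus, and O9 holds the formal minus. In the other molecule, C7 is the end with the hydrogen, and C2 carries the ethoxymethyl group.

Two bonds form: C4-C2 and O9-C7. No bond is drawn as breaking. C4-S5 drops to a single bond. C2-C7 is triple on the left and double on the right. The product ring has five atoms: C2, C7, O9, S5 and C4. The two methyl groups stay on C4, and the ethoxymethyl group stays on C2.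

So the questions are clear to me. How far apart are the reacting ends at the saddle point? How much of each change is done there? What does the climb cost?

Distances come first. The calculation has 2.31 Å for C4-C2 and 2.06 Å for O9-C7 at the transition state. The product ring has C4-C2 measuring 1.52 Å at the product end of the path, beside O9-C7 measuring 1.36 Å.

Distances alone leave my opening question open, and I move to bond orders. Here, charges are IAO charges and bond orders are Wiberg bond orders in the IAO basis, at B3LYP-D3(BJ)/def2-SVP. For the new bonds, the bond order of C4-C2 at the transition state, 0.31, and that of O9-C7, 0.34, are about the same. C4-C2 has covered 31% of the way to its product bond order at the transition state, and O9-C7 has covered 30% of the way to its product bond order. That settles my question: C4-C2 and O9-C7 are about equally far along at the transition state, with a synchronicity of 0.98 at the transition state.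

What about the old bonds? The optimised structure has a bond order of 1.31 for C4-S5 at the transition state, then a bond order of 2.46 for C2-C7 and a bond order of 1.13 for S5-O9. I also check the oxygen end, the atom with the formal minus. O9 goes from a charge of -0.80 e on O9 at the reactant end of the path to a charge of -0.69 e on O9 at the transition state.

Where does this point lie on the path? The saddle point is early, and the path has a single stage.

Now the height. Unless something else is named, an energy here is a free energy (harmonic, 1 M) at ωB97M-V/def2-TZVP on geometries from B3LYP-D3(BJ)/def2-SVP in the gas phase and a barrier is counted from the separated molecules. The calculation gives a barrier that comes to 36.4 kcal/mol above the separated molecules, in free energy (harmonic, 1 M) at ωB97M-V/def2-TZVP//B3LYP-D3(BJ)/def2-SVP in the gas phase.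

What does bending each partner cost? I switch to electronic energy for this one question. The 15.3 kcal/mol of electronic energy to distort partner A, the 10.2 kcal/mol of electronic energy to distort partner B and the electronic interaction energy of -11.3 kcal/mol between them add up to the barrier of 14.2 kcal/mol in electronic energy above the separated molecules at B3LYP-D3(BJ)/def2-SVP in the gas phase. Which partner pays more? The electronic distortion energy of partner B at B3LYP-D3(BJ)/def2-SVP in the gas phase, 10.2 kcal/mol, is smaller than that of partner A, 15.3 kcal/mol.

Last, where does the step end? The calculation places it at a -32.9 kcal/mol reaction energy between the separate, relaxed molecules of the two sides, in free energy (harmonic, 1 M) at ωB97M-V/def2-TZVP//B3LYP-D3(BJ)/def2-SVP in the gas phase.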